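Question: what barrier does the step `c1csc(/[CH:7]=[CH:8]/[CH:9]=[CH2:2])c1.COC(=O)C[CH:3]=[O:6]>>COC(=O)C[C@H:3]1[CH2:2][CH:9]=[CH:8][C@H:7](c2cccs2)[O:6]1` have at each of three levels of theory, all taken on the structures from one optimisation, and how far do the other two levels stand from the level of that optimisation?

The ring of atoms in which the bonds change holds six atoms at the saddle point, C2, C9, C8, C7, O6 and C3, and the shape there is exo. As drawn, from left to right, this step is a hetero-Diels-Alder reaction of a diene with a heterodienophile. The diene runs from the methylene end C2 through C9 and C8 to C7, which carries the thiophene ring. The partner offers the carbonyl group of its aldehyde, C3 and O6, and C3 stands one methylene group away from the ester group. C2-C3 is a new bond, and so is C7-O6. C3-O6 drops to a single bond, C2-C9 and C8-C7 each drop to a single bond, and C9-C8 rises to a double bond.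

The saddle point and the minima on both sides were optimised at B3LYP-D3(BJ)/def2-SVP, the geometry's own level; PBE0-D3(BJ)/def2-TZVP and ωB97M-V/def2-TZVP enter as single points on those structures. How high is the barrier at each of these levels? What reaction energy does each give? And how far does each single point stand from the geometry's own level?

Energies are given in electronic energy at B3LYP-D3(BJ)/def2-SVP in the gas phase and a barrier is counted from the separated molecules, unless something else is named. For this step the calculation finds a 14.5 kcal/mol barrier at B3LYP-D3(BJ)/def2-SVP in the gas phase, in electronic energy, above the separated molecules. The first single point brings a 16.6 kcal/mol barrier at PBE0-D3(BJ)/def2-TZVP//B3LYP-D3(BJ)/def2-SVP in the gas phase, in electronic energy, above the separated molecules. The second brings a 20.7 kcal/mol barrier at ωB97M-V/def2-TZVP//B3LYP-D3(BJ)/def2-SVP in the gas phase, in electronic energy, above the separated molecules.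

The product is a six-membered ring of five carbon atoms and one oxygen atom, `COC(=O)C[C@H:3]1[CH2:2][CH:9]=[CH:8][C@H:7](c2cccs2)[O:6]1`, with the double bond between C9 and C8 and the thiophene ring on C7. What separates it from the reactants in energy? The optimised minima yield a reaction energy of -24.6 kcal/mol at B3LYP-D3(BJ)/def2-SVP in the gas phase, in electronic energy, between the separate, relaxed molecules of the two sides. From the first single point comes a reaction energy of -26.9 kcal/mol at PBE0-D3(BJ)/def2-TZVP//B3LYP-D3(BJ)/def2-SVP in the gas phase, in electronic energy, between the separate, relaxed molecules of the two sides. The second supplies a reaction energy of -27.8 kcal/mol at ωB97M-V/def2-TZVP//B3LYP-D3(BJ)/def2-SVP in the gas phase, in electronic energy, between the separate, relaxed molecules of the two sides.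

That leaves the shifts of the barrier against the geometry's own level. Going from B3LYP-D3(BJ)/def2-SVP to PBE0-D3(BJ)/def2-TZVP//B3LYP-D3(BJ)/def2-SVP, in electronic energy in the gas phase, raises the barrier, counted from the separated molecules, by 2.1 kcal/mol. For the other single point, going from B3LYP-D3(BJ)/def2-SVP to ωB97M-V/def2-TZVP//B3LYP-D3(BJ)/def2-SVP, in electronic energy in the gas phase, raises the barrier, counted from the separated molecules, by 6.2 kcal/mol.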